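Take the step as drawn: `Brc1ccc(-c2ccc[n:6][c:1]2[N:3]=[N+:2]=[N-:9])cc1>>Brc1ccc(-c2ccc[n:6]3[n:9][n:2][n:3][c:1]23)cc1`. The step drawn here, read from left to right, is an azide-tetrazole ring closure. What sits at the reacting atoms? You have a pyridine ring, and C1 is the ring carbon directly bonded to the ring nitrogen N6. C1 carries the azide group through N3, and the chain of that group runs from N3 through N2 to the terminal nitrogen N9. The other ring neighbour of C1 is a carbon that bears a phenyl ring, with a bromine para to the link between the two rings. Which formal charges does the reactant show? N2 carries a plus and N9 a minus, and the product is drawn with neither. Which new bond does the drawing demand? N6-N9 forms, between the ring nitrogen and the terminal nitrogen of the azide group. What does that bond close? The product has a five-membered ring of C1, N3, N2, N9 and N6, which is four nitrogens and one carbon, and it shares the bond between C1 and N6 with the six-membered ring. And the bonds of the old chain? In the reactant, C1-N3 is drawn single, and N2-N3 and N2-N9 double; in the product, all three are drawn as aromatic ring bonds. The zero of every barrier is the reactant at its lowest located minimum; the barriers told here are electronic energies, all at B3LYP-D3(BJ)/def2-SVP; the geometries are those optimised in the gas phase, and a solvent model enters by single-point energies on them. This step has a barrier of 19.4 kcal/mol in the gas phase and one of 19.1 kcal/mol in a conductor-like polarizable continuum model of toluene; the shift with the change of medium is -0.3 kcal/mol. With 414 steps of this class counted, the shift of the barrier has -0.6 kcal/mol as its median and -0.9 kcal/mol to -0.2 kcal/mol as the span of eight in ten; this step, itself counted, lies within that span. For a further step that belongs to this class, the estimate of the barrier in the conductor-like model of toluene is the value in the gas phase less 0.6 kcal/mol, plus or minus 0.4 kcal/mol, the span's greatest distance from the median; that margin is on the change of medium alone; the margin of this class is larger than half of its median shift (0.4 kcal/mol against 0.6 kcal/mol): in eight of ten counted steps the barrier shifts the same way, by -0.9 kcal/mol at one end and -0.2 kcal/mol at the other. Taking this step as the case, 19.4 kcal/mol less 0.6 kcal/mol is 18.8 kcal/mol, and the calculation in the conductor-like model of toluene has 19.1 kcal/mol; the gap, 0.3 kcal/mol, lies inside the margin; the barrier in the gas phase, left as it is, lies just as far from the value computed in the conductor-like model of toluene, 0.3 kcal/mol.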